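`COC(=O)C[C:2]#[N+:1][N-:6]/[CH:4]=[N:7]/C`

Question: what number is the barrier of this step, counted from where and at which level?

Answer: the bond to be made is C2-N7, in `COC(=O)C[C:2]#[N+:1][N-:6]/[CH:4]=[N:7]/C>>COC(=O)C[c:2]1[n:7](C)[cH:4][n:6][n:1]1`, and no bond is drawn as broken. The reactant is an open chain running C2, N1, N6, C4, N7, with a positive formal charge on N1 and a negative one on N6. C2 carries the methylene group that leads to the methyl ester, and N7 carries a methyl group. C2 and N7 are the two ends of the chain, so the new bond closes a ring. C4-N7, drawn double in the reactant, drops to a single bond. N6-C4 rises to a double bond. C2-N1, drawn triple in the reactant, becomes a ring bond. The product carries a five-membered ring and has no formal charges.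

As drawn, from left to right, this step is a ring closure of an N-imidoyl nitrile imine to a 4H-1,2,4-triazole.

Three questions remain open. How high is the saddle point? What number appears from the other starting point? How far does the value move from level to level on unchanged structures?

For the count, the level is ωB97M-V/def2-TZVP//B3LYP-D3(BJ)/def2-SVP in the gas phase, the energies are given in electronic energy and a barrier is counted from the reactant at its lowest located minimum, unless something else is named. The calculation gives this step a 3.3 kcal/mol barrier at ωB97M-V/def2-TZVP//B3LYP-D3(BJ)/def2-SVP in the gas phase, in electronic energy, above the reactant at its lowest located minimum.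

The reactant is one molecule, so the count needs no pair of partners. The path also has a minimum at its reactant end, which is a starting point of its own. The saddle point stands at a 3.3 kcal/mol barrier at ωB97M-V/def2-TZVP//B3LYP-D3(BJ)/def2-SVP in the gas phase, in electronic energy, above the minimum at the reactant end of the path.

Now the level of theory. Level after level on the same structures (the saddle point and the minima on both sides, from B3LYP-D3(BJ)/def2-SVP), the barrier in electronic energy above the reactant at its lowest located minimum in the gas phase reads 5.0 kcal/mol at B3LYP-D3(BJ)/def2-SVP, 4.2 kcal/mol at B3LYP-D3(BJ)/6-31G(d), 5.0 kcal/mol at PBE0-D3(BJ)/def2-SVP and 3.3 kcal/mol at ωB97M-V/def2-TZVP. Each value can then be set against the level of the geometry. From B3LYP-D3(BJ)/def2-SVP to B3LYP-D3(BJ)/6-31G(d)//B3LYP-D3(BJ)/def2-SVP the barrier, counted from the reactant at its lowest located minimum, moves by 0.8 kcal/mol: the two values count as about the same; both barriers are in electronic energy in the gas phase. From B3LYP-D3(BJ)/def2-SVP to PBE0-D3(BJ)/def2-SVP//B3LYP-D3(BJ)/def2-SVP the barrier, counted from the reactant at its lowest located minimum, moves by 0.0 kcal/mol: the two values count as about the same; both barriers are in electronic energy in the gas phase.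

Where the step leads comes last. The path ends with a reaction energy of -58.5 kcal/mol at B3LYP-D3(BJ)/def2-SVP in the gas phase, in electronic energy, between the minima at the two ends of the path. The step carries a reaction energy of -66.7 kcal/mol at ωB97M-V/def2-TZVP//B3LYP-D3(BJ)/def2-SVP in the gas phase, in electronic energy, between the minima at the two ends of the path.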